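`Brc1ccc(-[c:6]2[n:8][n:2][cH:4][n:1][n:7]2)cc1.C[C:3]#[CH:5]`

Which bonds have to be made and which broken when this ring takes up propyne?

The two bonds to make are C6-C3 and C4-C5, and you can read them off the reaction as drawn: `Brc1ccc(-[c:6]2[n:8][n:2][cH:4][n:1][n:7]2)cc1.C[C:3]#[CH:5]>>C[C:3]1=[CH:5][C@@H:4]2[N:2]=[N:8][C@@:6]1(c1ccc(Br)cc1)[N:7]=[N:1]2`. The step drawn here, read from left to right, is a Diels-Alder reaction of an azine with an alkyne.

Take the left side one molecule at a time. The azine is a six-membered ring of two carbons and four nitrogens, running C6, N8, N2, C4, N1, N7 and back to C6. C6 carries a phenyl ring with bromine at the para position, and C4 carries a hydrogen. The alkyne is propyne: C3 carries a methyl group, C5 carries a hydrogen, and C3-C5 is the triple bond between them.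

The right side is one bicyclic molecule with C6 and C4 as its bridgehead atoms. Three bridges of two atoms each join them: N8 and N2, N7 and N1, and C3 and C5. As drawn, the methyl-bearing end of the alkyne, C3, is bonded to the aryl-bearing ring carbon, C6, and the hydrogen-bearing end, C5, is bonded to C4.

No bond is drawn as breaking outright, and the old ring changes by bond order. C6-N7, C6-N8, N1-C4 and N2-C4 each drops to a single bond. N7-N1 and N8-N2 each rises to a double bond. C3-C5, triple in the alkyne, stands as a double bond in the product.

One set of geometries, optimised at B3LYP-D3(BJ)/def2-SVP, serves both levels; each reaction energy is taken between the separate, relaxed molecules of the two sides; electronic energies in the gas phase are used throughout. This step's reaction energy is -35.2 kcal/mol at B3LYP-D3(BJ)/def2-SVP and -31.1 kcal/mol at B3LYP-D3(BJ)/def2-TZVP; the shift is +4.1 kcal/mol. For this class (182 counted steps), the median shift is +5.2 kcal/mol, with eight of ten between +4.1 kcal/mol and +6.1 kcal/mol; among those counted, this step lies at the lower end of that span. For a further step in this class, the reaction energy at B3LYP-D3(BJ)/def2-TZVP is estimated as the one at B3LYP-D3(BJ)/def2-SVP plus 5.2 kcal/mol, usually to within 1.1 kcal/mol, as far as that span reaches from the median; what the margin covers is the shift's spread among the counted steps, not the error of either level. For this step the rule yields -35.2 kcal/mol plus 5.2 kcal/mol, that is -30.0 kcal/mol, where B3LYP-D3(BJ)/def2-TZVP gives -31.1 kcal/mol, a gap of 1.1 kcal/mol, inside the margin; without the median shift the two values lie 4.1 kcal/mol apart.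

How often such an estimate holds was counted on some computed cases of the class; for further cases it may hold less often.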